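`CC[N-:9]/[N+:2](C)=[N:6]/C.COC(=O)[CH:1]=[CH2:3]`

What does exchanging the methoxycarbonyl group on C1 for a methoxy group do to the addition of the dipole `CC[N-]/[N+](C)=N/C` across an alkene?

The reaction as drawn is `CC[N-:9]/[N+:2](C)=[N:6]/C.COC(=O)[CH:1]=[CH2:3]>>CC[N:9]1[N:2](C)[N:6](C)[C@@H:1](C(=O)OC)[CH2:3]1`. N9 carries an ethyl group and the formal negative charge, N2 carries a methyl group and the formal positive charge, and N6 carries a methyl group. In the alkene, C3 is a bare methylene end, while C1 carries the methoxycarbonyl group here and the methoxy group in `CO[CH:1]=[CH2:3]`. Two bonds form, N6-C1 and N9-C3. C1-C3 drops to a single bond, and N6-N2 drops to a single bond. The product is a five-membered ring holding N9, N2, N6, C1 and C3. The change therefore sits directly on an atom that gains a bond.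

The forecaster reasoned that the dipole was electron-rich and would want an alkene with a low-lying empty orbital. It reasoned that the ester group would lower that orbital and would leave C3 as the most electrophilic site. It expected the methoxy group to place extra density on C3, and it reasoned that N9 would then meet a carbon already rich in electrons. The forecaster concluded that the methoxycarbonyl member would have the lower barrier, by a margin typical of a switch from a mismatched alkene to a matched one.

What follows is electronic energy at ωB97M-V/def2-TZVP on geometries from B3LYP-D3(BJ)/def2-SVP in the gas phase, with each barrier counted from the separated molecules, wherever nothing else is named. The blind forecast that the methoxycarbonyl member would have the lower barrier holds: the barrier in electronic energy above the separated molecules at ωB97M-V/def2-TZVP//B3LYP-D3(BJ)/def2-SVP in the gas phase for the methoxycarbonyl member, 11.8 kcal/mol, is lower than that for the methoxy member, 21.3 kcal/mol. As to the size of the separation, the blind forecast of 5.0 kcal/mol for the gap by which the methoxycarbonyl member would lie below the other, both barriers taken in electronic energy above the separated molecules at ωB97M-V/def2-TZVP//B3LYP-D3(BJ)/def2-SVP in the gas phase, came out 4.5 kcal/mol too small. For the exchange on C1, the barrier in electronic energy above the separated molecules at ωB97M-V/def2-TZVP//B3LYP-D3(BJ)/def2-SVP in the gas phase of the methoxy member lies 9.5 kcal/mol above that of the methoxycarbonyl member.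

Now the saddle points: the methoxycarbonyl member's transition state is exo and s-cis, and the methoxy member's is exo. The group stands on C1. The bond to ask about next is N6-C1. N6-C1 at the transition state of the methoxy member, 2.16 Å, is shorter than that bond at the transition state of the methoxycarbonyl member, 2.22 Å. The other forming bond, N9-C3, closes on C3, the neighbour of C1. N9-C3 at the transition state of the methoxycarbonyl member, 1.99 Å, is shorter than that bond at the transition state of the methoxy member, 2.09 Å.

Then comes the progress of the two bonds. Bond orders are Wiberg bond orders in the IAO basis, at B3LYP-D3(BJ)/def2-SVP. The mean share of their change in bond order that the two forming bonds have made at the transition state of the methoxycarbonyl member, 42%, and that at the transition state of the methoxy member, 40%, are about the same. The transition state is central in both members. As for how evenly the two bonds change, the synchronicity at the transition state of the methoxycarbonyl member, 0.82, is smaller than that at the transition state of the methoxy member, 0.92.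

The step ends in the ring `CCN1C[C@H](C(=O)OC)N(C)N1C` for one member and `CCN1C[C@H](OC)N(C)N1C` for the other, and the reaction energy in electronic energy between the separate, relaxed molecules of the two sides at ωB97M-V/def2-TZVP//B3LYP-D3(BJ)/def2-SVP in the gas phase for the methoxycarbonyl member, -31.5 kcal/mol, is higher than that for the methoxy member, -33.1 kcal/mol.

Which distance at the transition state goes along with the barrier in this pair?

In this pair the lower barrier in electronic energy above the separated molecules at ωB97M-V/def2-TZVP//B3LYP-D3(BJ)/def2-SVP in the gas phase goes with the shorter N9-C3 distance at the transition state.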